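A: The forecaster could see the structures, which bonds change, the level, the medium and the question; it could see no number of the calculation. The step as drawn is `O=[N+]([O-])c1cccc([C@H:6]2[CH:7]=[CH:2][CH2:4][S@:5](=O)[O:1]2)c1>>O=[N+]([O-])c1cccc(/[CH:6]=[CH:7]/[CH:2]=[CH2:4])c1.O=[S:5]=[O:1]`.

B: What class of step is that?

A: As drawn, from left to right, this step is a retro-hetero-Diels-Alder loss of sulfur dioxide from a sultine to a diene.

B: What can be read off the structures?

A: The drawn ring has six atoms: O1, S5, C4, C2, C7 and C6. S5 also carries a second oxygen outside the ring. C7 and C2 share the ring's double bond, C4 is the methylene end, and C6 carries the nitrophenyl ring. On the right side, C6, C7, C2 and C4 form the four-carbon chain of the diene, and S5 leaves with its two oxygens.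

B: Which bonds have to change?

A: C4-S5 breaks and C6-O1 breaks. C2-C7 drops to a single bond. C4-C2 rises to a double bond, C7-C6 rises to a double bond, and O1-S5 rises to a double bond.

B: What did the forecaster make of the carbon-sulfur bond?

A: The forecaster reasoned that this bond would be long and weak from the start. It thought that soft and polarisable sulfur would let the bond stretch a great deal at the transition state.

B: And the oxygen end?

A: The forecaster judged the carbon-oxygen bond to be shorter and stronger. It expected a moderate stretch there because the aryl ring should spread the positive character that stretching builds. It expected this bond to trail the carbon-sulfur bond.

B: How high should the barrier be, and what should the transition state look like?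

A: The forecaster reasoned that a conjugated diene and a very stable small gas would give a large driving force. It expected rings of this type to fall apart on fairly gentle heating, and it concluded that the electronic barrier should match such heating. The forecaster judged the transition state to be central, with one bond far advanced and the other moderately stretched.

B: Begin with the geometry. What happens to the carbon-sulfur bond?

A: The optimised structures show a C4-S5 distance of 1.85 Å at the reactant end of the path and a C4-S5 distance of 2.19 Å at the transition state. The forecast of 2.55 Å for C4-S5 came out 0.36 Å too long.

B: And at the oxygen end?

A: Here the calculation has a C6-O1 distance of 1.44 Å at the reactant end of the path and a C6-O1 distance of 1.96 Å at the transition state. As for this bond, the forecast of 2.05 Å for C6-O1 came out 0.09 Å too long, which counts as a hit.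

B: What motion belongs to the saddle point?

A: It has a single imaginary frequency of 347i cm-1. C4-S5 makes up 29% of the stretching of the two breaking bonds in the imaginary mode, and C6-O1 makes up 71% of the stretching of the two breaking bonds in the imaginary mode.

B: What do the bond orders say about the breaking bonds?

A: Charges are IAO charges and bond orders are Wiberg bond orders in the IAO basis, at B3LYP-D3(BJ)/def2-SVP. The bond order of C4-S5 at the transition state, 0.50, is larger than that of C6-O1, 0.40.

B: And the rest of the ring?

A: The saddle point has a C4-C2 bond order of 1.31 at the transition state, a C7-C6 bond order of 1.30 and a C2-C7 bond order of 1.53. On the departing unit it has an O1-S5 bond order of 1.08.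

B: What do the charges on that unit look like?

A: The oxygen in the ring carries a charge of -0.57 e on O1 at the reactant end of the path and a charge of -0.68 e on O1 at the transition state. The sulfur carries a charge of 1.25 e on S5 at the reactant end of the path and a charge of 1.27 e on S5 at the transition state.

B: How far have the two breaking bonds come?

A: C4-S5 has covered 43% of the way to its product bond order, and C6-O1 has covered 57% of the way to its product bond order. The forecast that the carbon-oxygen bond would trail the carbon-sulfur bond does not hold. On average the two breaking bonds stand at 50% of their change in bond order. The blind forecast that the transition state would be central holds: the transition state is central.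

B: Now the energies. Where does the path end?

A: Barriers are counted from the minimum at the reactant end of the path; unless something else is named they are given in electronic energy, in the gas phase, at ωB97M-V/def2-TZVP//B3LYP-D3(BJ)/def2-SVP. The step comes with a reaction energy of 4.3 kcal/mol in electronic energy between the minima at the two ends of the path at ωB97M-V/def2-TZVP//B3LYP-D3(BJ)/def2-SVP in the gas phase. At this level, in electronic energy between these minima, the step falls short of the large driving force that was forecast.

B: What does a continuum medium do to the barrier?

A: Going from the gas phase to the SMD (solvation model based on density) continuum model of acetonitrile at B3LYP-D3(BJ)/def2-SVP, in electronic energy, moves the barrier, counted from the reactant at its lowest located minimum, by 0.0 kcal/mol, which counts as about the same. Going from the gas phase to the SMD (solvation model based on density) continuum model of toluene at B3LYP-D3(BJ)/def2-SVP, in electronic energy, moves the barrier, counted from the reactant at its lowest located minimum, by 0.1 kcal/mol, which counts as about the same.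

B: How high is the barrier across the methods?

A: Keeping the structures of the saddle point and of the minima on both sides as B3LYP-D3(BJ)/def2-SVP gave them, the barrier in electronic energy above the minimum at the reactant end of the path in the gas phase is 15.9 kcal/mol at B3LYP-D3(BJ)/def2-SVP, 21.0 kcal/mol at PBE0-D3(BJ)/def2-SVP, 24.5 kcal/mol at ωB97X-D/def2-SVP, 20.1 kcal/mol at ωB97X-D/def2-TZVP and 21.7 kcal/mol at ωB97M-V/def2-TZVP. The blind forecast of 23.0 kcal/mol for the barrier in electronic energy above the minimum at the reactant end of the path at ωB97M-V/def2-TZVP//B3LYP-D3(BJ)/def2-SVP in the gas phase came out 1.3 kcal/mol too high, which counts as a hit.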